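In `C[N+:5](=[CH2:7])[CH2-:6]` the nitrogen N5 carries a methyl group and two methylene ends: C7, double-bonded to N5, and C6, single-bonded to N5 and drawn with the negative charge, while N5 bears the positive one. In `Fc1ccc([C:2]#[CH:3])cc1` the alkyne carbon C3 carries one hydrogen, and C2 carries a benzene ring with a fluorine opposite the point of attachment. These two molecules give `C[N:5]1[CH2:7][CH:3]=[C:2](c2ccc(F)cc2)[CH2:6]1`.

The step drawn here, read from left to right, is a 1,3-dipolar cycloaddition of an azomethine ylide to an alkyne.

Two new carbon-carbon bonds appear on the product side. C7-C3 forms between one methylene end of the ylide and the hydrogen-bearing alkyne carbon. C6-C2 forms between the other methylene end and the alkyne carbon that holds the fluorophenyl ring. No drawn bond breaks. C7-N5 drops to a single bond, and the triple bond C3-C2 is drawn as a double bond in the product. The ring that closes has five atoms: N5, C7, C3, C2 and C6. Its double bond has the fluorophenyl ring on C2 and one hydrogen on C3. N5 is drawn in the product with three single bonds, one of them to the methyl group, and the product carries no formal charges.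

Electronic energies in the gas phase are used throughout; the geometries come from B3LYP-D3(BJ)/def2-SVP and stay the same at both levels; each reaction energy is taken between the separate, relaxed molecules of the two sides. At B3LYP-D3(BJ)/def2-SVP this step's reaction energy is -86.1 kcal/mol; at B3LYP-D3(BJ)/def2-TZVP it is -78.2 kcal/mol; that is a shift of +7.9 kcal/mol. Among the 482 steps counted for this class, the shift has a median of +7.2 kcal/mol, eight of ten from +5.8 kcal/mol to +8.2 kcal/mol; among those counted, this step lies inside that span. Given a further step of the class, its reaction energy at B3LYP-D3(BJ)/def2-SVP plus 7.2 kcal/mol stands for the one at B3LYP-D3(BJ)/def2-TZVP, give or take 1.4 kcal/mol (how far that span reaches from its median); it is the shift's spread that the margin measures: how near either level comes to the true value is another matter. For this step the rule yields -86.1 kcal/mol plus 7.2 kcal/mol, that is -78.9 kcal/mol; the value computed at B3LYP-D3(BJ)/def2-TZVP is -78.2 kcal/mol; the two values lie 0.7 kcal/mol apart, inside the margin.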